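Look at the structures before any number: `c1c2c(ccc(-c3ccc(cc3)OC)c2)[c:6](cc1)[O-:4].C[CH2:8][Br:3]>>c1c[c:6](c2c(c1)cc(cc2)-c1ccc(cc1)OC)[O:4][CH2:8]C.[Br-:3]`. On the left, O4 bears the negative charge and sits on C6, a ring carbon of a fused ring system whose other ring carries a methoxyphenyl group. In the bromoethane, C8 is a methylene carbon that holds Br3 and a methyl group. As drawn, O4-C8 forms and C8-Br3 breaks, and bromide stands on the right. As drawn, the step is a substitution of halide by an aryloxide.

What has to be known before anyone can quote how high the saddle point of this step lies? Which kind of energy is meant, and from which zero is it counted? The convention comes now: numbers mean gas-phase electronic energy, counted from the isolated molecules, save where noted. Both geometries and energies are those of OrbMol v2 (a neural network potential). In the calculation, the saddle point of this step has a barrier that comes to 2.6 kcal/mol in electronic energy above the separate molecules. The barrier rests on a single starting conformer.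

Is that the whole account? A further kind of energy remains to be asked about. In the treatment of low modes after Grimme, each vibration's entropy lies between that of a harmonic oscillator and that of a free rotor, the softer the vibration the closer to the rotor, while zero-point energy and enthalpy stay harmonic. On this footing the computed saddle point has a barrier that comes to 15.6 kcal/mol in free energy (298 K and 1 atm, low modes after Grimme) above the separate molecules. The barrier from the separate molecules goes up by 13.0 kcal/mol as free energy replaces electronic energy.

The sceptic's last question concerns the zero. Two molecules can be counted apart, or from the minimum in which the two partners lie together. What does that second zero give? The calculation arrives at a barrier that comes to 13.3 kcal/mol in electronic energy above the complex of the two partners. How far apart do the two zeros lie? Counting from the complex of the two partners instead of the separate molecules puts 10.7 kcal/mol on the electronic barrier. And the same question in free energy? Here the computed saddle point has a barrier that comes to 14.7 kcal/mol in free energy above the two partners' complex. The potential was trained to match ωB97M-V with def2-TZVPD.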